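The groups on and next to the reacting atoms can be read off the drawing: `C[Se@@:7](=[O:5])[CH2:8][CH2:3]c1ccc(Br)cc1>>C[Se:7][OH:5].Brc1ccc([CH:3]=[CH2:8])cc1`. As drawn, from left to right, this step is a selenoxide syn elimination. The reactant, `C[Se@@:7](=[O:5])[CH2:8][CH2:3]c1ccc(Br)cc1`, is a selenoxide. Its selenium, Se7, carries a methyl group, the oxygen O5 through a double bond, and the methylene carbon C8, and it is drawn as a stereocentre. C8 holds two hydrogens and is joined to C3. C3 bears a para-bromophenyl ring and two hydrogens, one of them the named H3. The product side has two separate molecules. One is `C[Se:7][OH:5]`, in which Se7 carries the methyl group and a hydroxyl group made up of O5 and the former H3. The other is `[CH2:8]=[CH:3]c1ccc(Br)cc1`, a bromostyrene. H3 passes from C3 to O5: H3-O5 is the new bond, and H3-C3 is lost. C8-Se7 breaks, which parts the selenium fragment from the carbon chain. C3-C8 rises to a double bond, with C8 as the methylene end of the vinyl group and C3 as the carbon holding the ring. The selenium-oxygen bond is drawn double in the reactant and single in the product. A reaction energy is the difference between the separate, relaxed molecules of the two sides; the energies are electronic, in the gas phase; the two levels differ in how the energy is computed, not in the structures: the geometries are those of B3LYP-D3(BJ)/def2-SVP. From B3LYP/def2-SVP to B3LYP-D3(BJ)/def2-SVP this step's reaction energy goes from -5.9 kcal/mol to 1.6 kcal/mol; that is a shift of +7.5 kcal/mol; the reaction energy's sign turns between the two levels. Within the class, over 99 counted steps, the shift has its median at +8.2 kcal/mol; +6.4 kcal/mol to +11.7 kcal/mol holds eight of ten; among those counted, this step lies inside that span. With a further step of this class in hand, its reaction energy at B3LYP/def2-SVP plus 8.2 kcal/mol stands for the one at B3LYP-D3(BJ)/def2-SVP, usually to within 3.5 kcal/mol, as far as that span reaches from the median; the margin is on the shift between the two levels alone, not on how accurate either level is. This step by the rule: -5.9 kcal/mol plus 8.2 kcal/mol comes to 2.3 kcal/mol; the calculation at B3LYP-D3(BJ)/def2-SVP has 1.6 kcal/mol; the difference, 0.7 kcal/mol, is inside the margin.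

How often such an estimate holds was counted on some computed cases of the class; for further cases it may hold less often.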